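`C1CC[CH:4]=[N+:5]([O-:9])C1.C[N:6]=[CH2:3]`

The ring of reacting atoms at the saddle point has five members, C4, N5, O9, C3 and N6, and the reaction as drawn brings them in from two molecules: `C1CC[CH:4]=[N+:5]([O-:9])C1.C[N:6]=[CH2:3]>>C[N:6]1[C@H:4]2CCCC[N:5]2[O:9][CH2:3]1`. As drawn, from left to right, this step is a 1,3-dipolar cycloaddition of a nitrone to an imine. The nitrone `[O-:9][N+:5]1=[CH:4]CCCC1` is a six-membered ring of N5, C4 and four methylene carbons. C4 carries one hydrogen and is double-bonded to N5. N5 bears the formal positive charge and holds O9, which bears the formal negative charge. The imine `[CH2:3]=[N:6]C` is an open chain: C3 is a methylene end, double-bonded to N6, and N6 carries a methyl group. The saddle point is the exo one: the methyl group on N6 points away from N5, the dipole's middle atom. Two bonds form in this step. C4-N6 joins the nitrone's ring carbon to the imine nitrogen, and O9-C3 joins the nitrone oxygen to the methylene end. C4-N5 drops to a single bond, and N6-C3 drops to a single bond. The product `C[N:6]1[CH2:3][O:9][N:5]2CCCC[C@H:4]12` has a new ring that shares C4-N5 with the six-membered ring and carries no formal charges; C4 is now a stereocentre bearing hydrogen, N5, N6 and a ring carbon, and C3 is a methylene group between O9 and N6. In this class two molecules meet at the saddle point; level, geometries and harmonic frequencies: B3LYP-D3(BJ)/def2-SVP; ideal gases, 298.15 K, 1 atm each; barriers count from the separated molecules. The Gibbs free energy of activation is the electronic barrier plus the changes in zero-point energy and thermal enthalpy, plus the entropy term, which is minus the temperature times the change in entropy. The electronic barrier of this step, 4.9 kcal/mol, becomes 19.8 kcal/mol in free energy: the correction amounts to +14.9 kcal/mol. At the saddle point the two partners travel and tumble as one body; the free motion that is lost shows in the entropy term, +13.6 kcal/mol by itself. 64 steps counted for the class: a median correction of +15.0 kcal/mol, four in five between +14.4 kcal/mol and +15.8 kcal/mol; this step's correction lies inside that range. An estimate for a further step of the class: its electronic barrier and 15.0 kcal/mol on top, give or take 0.8 kcal/mol; at least four counted steps in five bear that out. The rule's answer for this step is 19.9 kcal/mol, the calculated barrier 19.8 kcal/mol; they part by 0.1 kcal/mol: inside the margin.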